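The azide `N#CC[N:5]=[N+:1]=[N-:7]` has a cyanomethyl group on N5, at one end of its chain of three nitrogens; N1 in the middle bears a formal positive charge, and the unsubstituted terminal atom N7 bears a formal negative charge. The alkene `COC[CH:2]=[C:3](C)C` has two unlike ends: C3 carries two methyl groups, and C2 carries one hydrogen and a methoxymethyl group. N5 and N7 are the atoms of the azide that take up new bonds, and C2 and C3 are the atoms of the alkene that do, so the two molecules can meet in two orientations. Each orientation closes a ring of five atoms containing N5, N1, N7, C2 and C3.

On the methyl-bearing carbon at substituted nitrogen path, drawn as `N#CC[N:5]=[N+:1]=[N-:7].COC[CH:2]=[C:3](C)C>>COC[C@@H:2]1[N:7]=[N:1][N:5](CC#N)[C:3]1(C)C`, N5-C3 forms and N7-C2 forms. In its product, `COC[C@@H:2]1[N:7]=[N:1][N:5](CC#N)[C:3]1(C)C`, the carbon with the two methyl groups is bonded to the nitrogen with the cyanomethyl group, and the carbon with the methoxymethyl group is bonded to N7. On the methyl-bearing carbon at terminal nitrogen path, drawn as `N#CC[N:5]=[N+:1]=[N-:7].COC[CH:2]=[C:3](C)C>>COC[C@H:2]1[N:5](CC#N)[N:1]=[N:7][C:3]1(C)C`, N5-C2 forms and N7-C3 forms. In its product, `COC[C@H:2]1[N:5](CC#N)[N:1]=[N:7][C:3]1(C)C`, the carbon with the two methyl groups is bonded to the unsubstituted nitrogen, and the carbon with the methoxymethyl group is bonded to the nitrogen with the cyanomethyl group. On both paths N5-N1 drops to a single bond and the carbon-carbon double bond of the alkene drops to a single bond. The two paths share their atoms and differ in the pairing of the ends.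

That pairing opens several questions. How far has each new bond come at each transition state? How high does each transition state stand above the two separated molecules? Which pairing has the smaller barrier, and where do the charges on the reacting atoms differ?

On both paths the reacting atoms form a ring of five atoms at the transition state. The charges are IAO charges and the bond orders are of Wiberg's kind, in the IAO basis, at B3LYP-D3(BJ)/def2-SVP. Taking the pairing of N5 with C3 and of N7 with C2, N5-C3 has made 27% of its change in bond order at the transition state of the methyl-bearing carbon at substituted nitrogen path, and N7-C2 has made 36% of its change in bond order. Taking the other pairing, N5-C2 has made 30% of its change in bond order at the transition state of the methyl-bearing carbon at terminal nitrogen path, and N7-C3 has made 34% of its change in bond order. As for the position of these saddle points along the way to the ring, the transition state is early in both paths.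

Now the heights. What follows is electronic energy at ωB97M-V/def2-TZVP on geometries from B3LYP-D3(BJ)/def2-SVP in the gas phase, with each barrier counted from the separated molecules, wherever nothing else is named. Both paths begin from the same azide and the same alkene, and their barriers share one zero. Going from the methyl-bearing carbon at terminal nitrogen path to the methyl-bearing carbon at substituted nitrogen path raises the barrier in electronic energy above the separated molecules at ωB97M-V/def2-TZVP//B3LYP-D3(BJ)/def2-SVP in the gas phase by 2.9 kcal/mol, from 14.7 kcal/mol to 17.6 kcal/mol. On these two barriers, the methyl-bearing carbon at terminal nitrogen path is favoured over the methyl-bearing carbon at substituted nitrogen path, of the paths computed. For the two ring products, the reaction energy in electronic energy between the separate, relaxed molecules of the two sides at ωB97M-V/def2-TZVP//B3LYP-D3(BJ)/def2-SVP in the gas phase on the methyl-bearing carbon at terminal nitrogen path, -38.0 kcal/mol, is lower than that on the methyl-bearing carbon at substituted nitrogen path, -36.3 kcal/mol.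

What distinguishes the two transition states in their charges? The atom to look at next is the unsubstituted nitrogen. At this atom, the charge on N7 at the transition state of the methyl-bearing carbon at terminal nitrogen path, -0.16 e, and that at the transition state of the methyl-bearing carbon at substituted nitrogen path, -0.15 e, are about the same. The substituted nitrogen comes next: the calculation assigns a charge of -0.22 e on N5 at the transition state of the methyl-bearing carbon at terminal nitrogen path, beside a charge of -0.24 e on N5 at the transition state of the methyl-bearing carbon at substituted nitrogen path. The alkene carbon with the methoxymethyl group has a charge of -0.10 e on C2 at the transition state of the methyl-bearing carbon at terminal nitrogen path, and the same atom has a charge of -0.17 e on C2 at the transition state of the methyl-bearing carbon at substituted nitrogen path. The carbon with the two methyl groups has a charge of 0.03 e on C3 at the transition state of the methyl-bearing carbon at terminal nitrogen path, and the same atom has a charge of 0.09 e on C3 at the transition state of the methyl-bearing carbon at substituted nitrogen path. For the two transition states on their own optimised geometries, the barrier in electronic energy above the separated molecules at B3LYP-D3(BJ)/def2-SVP in the gas phase on the methyl-bearing carbon at substituted nitrogen path, 10.7 kcal/mol, is higher than that on the methyl-bearing carbon at terminal nitrogen path, 7.4 kcal/mol.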